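Two bonds are at stake in `COC[N+:3]([BH-:4](C)C)=[CH2:2]>>COC[N:3]([B:4](C)C)[CH3:2]`: H4-C2 forms and B4-H4 breaks. The step drawn here, read from left to right, is a hydride shift from boron to carbon in the Lewis adduct of a borane and an imine. The step starts from the Lewis adduct of the borane and the imine, and the B-N bond stays; the saddle point and the path are computed here for that adduct alone, in the gas phase. In the reactant, N3 bears a formal positive charge and has three neighbours: the methoxymethyl group, B4, and C2, to which it is joined by a double bond. C2 is a methylene carbon with two hydrogens of its own. B4 bears a formal negative charge and carries two methyl groups beside H4. New in the product is the H4-C2 bond, which makes C2 a methyl carbon on N3. C2-N3 drops to a single bond. N3 and B4 are both neutral there, N3 with three single bonds and B4 with three neighbours: two methyl groups and N3. In this class one molecule passes through the saddle point; its barriers here are measured from the reactant at its lowest located minimum, at B3LYP-D3(BJ)/def2-SVP, gas phase, on that level's own geometries and harmonic frequencies. Zero-point energy is what a molecule's vibrations keep at absolute zero; a barrier takes in its change from starting point to saddle point. This step's barrier is 28.7 kcal/mol in electronic energy and 27.3 kcal/mol with zero-point energy: a correction of -1.4 kcal/mol. -1.4 kcal/mol is the median correction over 108 of the class's steps, and -1.7 kcal/mol to -0.9 kcal/mol holds four in five of them; the step told here lies inside that range. For a further step of the class: its electronic barrier less 1.4 kcal/mol, margin 0.5 kcal/mol: enough in at least four of five counted steps. 28.7 kcal/mol less 1.4 kcal/mol leaves 27.3 kcal/mol; computed: 27.3 kcal/mol; the gap, 0.0 kcal/mol, lies inside the margin.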